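I start with what is drawn: `N#CC[N:2]=[N+:8]=[N-:1].COC(=O)C[C:9]#[CH:7]>>COC(=O)C[c:9]1[n:2](CC#N)[n:8][n:1][cH:7]1`. The azide here is `N#CC[N:2]=[N+:8]=[N-:1]` and the alkyne is `[CH:7]#[C:9]CC(=O)OC`. The alkyne is the same in both members. Its end carbon C7 carries a hydrogen, and its internal carbon C9 carries a methylene and then the methyl ester. The azide's substituted nitrogen N2 carries a methylene too, and on that methylene sits the cyano group. The other azide is `COC[N:2]=[N+:8]=[N-:1]`, with a methoxy group on the same methylene. That is the one change. The varied group stands on N2, and N2 is a reacting atom. Two bonds must form: N2-C9 and N1-C7. N1 is the terminal azide nitrogen, and N8 stays between N1 and N2. The product holds a five-membered ring.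

Here is how the forecaster went at it. The forecaster reasoned that the cyano group would be a strong inductive acceptor. It reasoned that this pull would lower both frontier orbitals of the azide and make N1 more electrophilic. The methoxy group should be a weaker acceptor, and its oxygen lone pair might donate a little. The forecaster judged that the alkyne would be essentially neutral, since a methylene would insulate its ester. The electron-poor azide should need less distortion and should enjoy a slightly better orbital match. The forecaster expected the cyanomethyl member to have the lower barrier, and it guessed a figure for the gap.

Here the level is ωB97M-V/def2-TZVP//B3LYP-D3(BJ)/def2-SVP in the gas phase, energies are told in electronic energy and a barrier is measured from the separated molecules, save where something else is named. On the direction of the effect, the blind forecast that the cyanomethyl member would have the lower barrier holds: the barrier in electronic energy above the separated molecules at ωB97M-V/def2-TZVP//B3LYP-D3(BJ)/def2-SVP in the gas phase for the cyanomethyl member, 15.7 kcal/mol, is lower than that for the methoxymethyl member, 17.1 kcal/mol. The blind forecast of 1.5 kcal/mol for the gap by which the cyanomethyl member would lie below the other, both barriers taken in electronic energy above the separated molecules at ωB97M-V/def2-TZVP//B3LYP-D3(BJ)/def2-SVP in the gas phase, came out 0.1 kcal/mol too large, which counts as a hit. Read from the other member, the barrier in electronic energy above the separated molecules at ωB97M-V/def2-TZVP//B3LYP-D3(BJ)/def2-SVP in the gas phase of the methoxymethyl member lies 1.4 kcal/mol above that of the cyanomethyl member.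

I take that number and go to the transition states. The group stands on N2. The bond to ask about is N2-C9. Then comes N1-C7, at the other end of the azide. The bond orders are of Wiberg's kind, in the IAO basis and the charges are IAO charges, at B3LYP-D3(BJ)/def2-SVP. I set the members side by side: the two members are about the same in the share of its change in bond order that N2-C9 has made, the share of its change in bond order that N1-C7 has made, the charge on N2, the charge on N1, the charge on C9 and the charge on C7, all at the transition state. Where does each transition state sit on the path? The transition state is early in both members. How evenly do the two new bonds grow in the methoxymethyl member? N1-C7 and N2-C9 are about equally far along at the transition state of the methoxymethyl member.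

I turn to where the step ends, at the two triazoles. The reaction energy in electronic energy between the separate, relaxed molecules of the two sides at ωB97M-V/def2-TZVP//B3LYP-D3(BJ)/def2-SVP in the gas phase for the cyanomethyl member, -78.2 kcal/mol, and that for the methoxymethyl member, -77.4 kcal/mol, are about the same. I write that down and look once more at the two barriers. The barrier in electronic energy above the separated molecules at B3LYP-D3(BJ)/def2-SVP in the gas phase for the cyanomethyl member, 8.7 kcal/mol, is lower than that for the methoxymethyl member, 10.5 kcal/mol.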